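The forecaster thought about charge the moment it saw this reaction: `CCS[C@@:9](C)([N@H+:2](CCCN1CCN(C)CC1)Cc1c(O)c(=O)cc(C)n1C)[O-:8].c1[c:4]([nH:11]ccc1)=[O:6]>>C1CN(CCN1CCC[N:2]([C@:9](SCC)([OH:8])C)Cc1n(C)c(cc(c1O)=O)C)C.c1c[c:4]([n:11]cc1)[OH:6]`. Read the left side carefully with me. In the substrate, C9 bears a sulfur, a methyl group, O8 and N2. O8 carries a formal negative charge. N2 carries a formal positive charge and H2. N2 also bears a three-carbon chain to a piperazine ring and a methylene group on a second ring. The pyridone beside it has H11 on N11 and O6 on C4. On the right, both charges are gone. Which bonds must change? O8-H11 and H2-O6 form, while N2-H2 and N11-H11 break. As drawn, the step is a proton relay through 2-pyridone that turns a zwitterionic tetrahedral adduct into the neutral form.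

What did the forecaster make of those two charges? It reasoned that a bare negative oxygen on C9 would be a strong base. It reasoned that the neighbouring ammonium nitrogen would be a strong acid. The forecaster judged that such a charge-separated structure would be poorly stabilised, and that its minimum would be shallow.

Now the barrier: how would you estimate it from the drawing alone? The forecaster pictured both hydrogens held in short, tight contacts. It argued that the heavy atoms would need little reorganisation, and it guessed the barrier from those two points.

And the lengths at the saddle point? The forecaster reasoned that O8 was the driving force, so H11 should move first. It argued that O6 should gain basicity only once N11 had lost that hydrogen. The saddle point should therefore show N2-H2 only modestly stretched beyond a normal length. The forecaster expected O8-H11 to be well advanced. It would lie between a finished hydroxyl bond and a loose contact in length.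

Now to the calculation, item by item. Both geometries and energies were computed with OrbMol v2, a neural network potential. Barriers count from the path's first minimum, in gas-phase electronic energy, unless said otherwise; at the start of the path the molecules form a single complex.

What separates the two sides of the drawing? The calculation shows a reaction energy of -3.3 kcal/mol from the first minimum to the last, the products staying together as one complex. And how high is the climb? Here you have a 3.7 kcal/mol barrier. The blind guess of 2.0 kcal/mol for the barrier came out 1.7 kcal/mol too low. The path started from one initial conformer.

Turn to H11, the hydrogen between N11 and O8. The optimised reactant has N11-H11 of length 1.05 Å at the reactant end of the path, and the saddle point has N11-H11 measuring 1.35 Å at the saddle. On the oxygen side of H11 stands an O8-H11 distance of 1.14 Å at the saddle point, and the product has O8-H11 of length 0.99 Å at the path's product end. For this contact, the blind forecast of 1.20 Å for O8-H11 at the saddle point was 0.06 Å too long.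

How far has each bond changed? GFN2-xTB supplied the bond orders, of Wiberg's kind. Around H11, the calculation places an O8-H11 bond order of 0.51 at the saddle and an N11-H11 bond order of 0.35. Around H2, you meet an H2-O6 bond order of 0.17 and an N2-H2 bond order of 0.71. What about the heavy atoms? Among them, the computed structure has a C9-O8 bond order of 1.16, an N2-C9 bond order of 0.82 and an O6-C4 bond order of 1.40.

That leaves the lengths around H2, the hydrogen between N2 and O6. On the oxygen side, the saddle point has H2-O6 measuring 1.52 Å in the transition state, and the product has H2-O6 at 0.99 Å in the path's last minimum. On the nitrogen side, the reactant has N2-H2 at 1.04 Å at the reactant end, and the saddle point has N2-H2 at 1.09 Å in the transition state. The guess of 1.12 Å for N2-H2 turned out 0.03 Å too long. The potential was trained to match ωB97M-V in def2-TZVPD. A shift fitted to DFT on steps of this kind lowered the energy of the saddle point by three tenths of a kcal/mol.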